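The bonds to be made and broken are read from the reaction as drawn, `COC(=O)[C:4]1=[C:3](c2cccnc2)[C@@H:5]2O[C@H:2]1[CH:9]=[CH:6]2>>COC(=O)[C:4]#[C:3]c1cccnc1.o1[cH:5][cH:6][cH:9][cH:2]1`: C5-C3 and C2-C4 break, and no bond forms between atoms that were apart. The step drawn here, read from left to right, is a retro-Diels-Alder loss of an alkyne from a 7-oxanorbornadiene to a furan. The reactant `COC(=O)[C:4]1=[C:3](c2cccnc2)[C@H:5]2[CH:6]=[CH:9][C@@H:2]1O2` is bicyclic. A ring of six carbons runs through C2, C4, C3, C5, C6 and C9 and back to C2, and one oxygen atom bridges C2 and C5. Two five-membered rings therefore share the oxygen, C2 and C5: one of them also holds C4 and C3, the other C9 and C6. C4 and C3 are joined by a double bond, and C6 and C9 by a second double bond.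

The groups on these atoms differ from one end of the molecule to the other. C4 bears the methyl ester group, attached through its carbonyl carbon. C3 bears a pyridine ring, and one ring carbon stands between the point of attachment and the ring nitrogen. C6 and C9 each carry one hydrogen and no other group. C2 and C5 each carry one hydrogen and the bridging oxygen, and they are the two stereocentres of the drawn reactant. C2 stands next to the ester-bearing C4, and C5 stands next to the pyridine-bearing C3, so the two breaking bonds end at differently substituted carbons.

With C5-C3 and C2-C4 broken, one molecule has become two. C4 and C3 leave as the alkyne `COC(=O)[C:4]#[C:3]c1cccnc1`, in which C4-C3 rises to a triple bond; the ester group stays on C4 and the pyridine ring stays on C3, one at each end of that triple bond. The oxygen, C5, C6, C9 and C2 remain as the five ring atoms of the furan `[cH:9]1[cH:6][cH:5]o[cH:2]1`. In the same step, C5-C6 rises to a double bond, C9-C2 rises to a double bond, and C6-C9 drops to a single bond. The oxygen keeps both of its bonds to carbon, each of the four ring carbons keeps its hydrogen, and the furan has no stereocentre. How far a bond has come means the share that it has made of its change in Wiberg bond order between the path's two ends; energies are electronic, at B3LYP-D3(BJ)/def2-SVP, in the gas phase, counted from the minimum at the reactant end of the path. The step has a barrier of 35.6 kcal/mol and a reaction energy of +12.7 kcal/mol. The saddle point has C5-C3 at 2.34 Å (bond order 0.31) and C2-C4 at 2.10 Å (bond order 0.39). At the saddle point the two breaking bonds have come 63% of their way on the mean; its class, 90 steps computed alike, has a median of 60%, with eight of ten from 59% to 62%: this step lies at the upper edge of that span. Up to a reaction energy of +11.2 kcal/mol, their median, these steps make up the less uphill half, with saddle points at a median of 60%; the other half at 61%: in this class the two halves do not part clearly; this step is of the more uphill half. Its class beside two others computed alike, in the order of their median reaction energies; each gives that median and the median of how far the bonds have come at the saddle points: 222 steps of the kind a diimide reduction of an alkene: -71.4 kcal/mol, 21%; 54 steps of the kind a ring closure of an alpha-diazoimine to a 1,2,3-triazole: -22.4 kcal/mol, 20%; this step's own class, 90 steps: +11.2 kcal/mol, 60%.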